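Bonds to make and to cut down in `[N-:6]=[N+:4]=[O:8].C[C:7](Oc1ccccc1)=[CH2:1]>>C[C@:7]1(Oc2ccccc2)[O:8][N:4]=[N:6][CH2:1]1`: O8-C7 forms and N6-C1 forms, while O8-N4 drops to a single bond and C7-C1 drops to a single bond. The atoms of those two pairs stay joined, so no bond breaks as drawn. One molecule is nitrous oxide, an open chain of three atoms. N4 stands in the middle with a formal plus charge, N6 at one end with a formal minus charge, and O8 at the other end with no formal charge. The other molecule is an alkene whose double bond runs between a methylene end, C1, and C7. C1 carries two hydrogens and nothing else. C7 carries a methyl group and a phenoxy group, whose oxygen ties C7 to a benzene ring, the only ring in either molecule. What is new in the product is a ring of five atoms: C7 now bears O8, C1 now bears N6, and the formal charges on N4 and N6 are gone. C7 is a stereocentre in the product as drawn, with four different groups on it.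

For this reaction's class there is a card (a summary in numbers, counted over reactions of one class), made from 32 reactions that we computed ourselves; as drawn, each is a 1,3-dipolar cycloaddition of nitrous oxide to an alkene; they all pair nitrous oxide with N-allylmaleimide, or a monosubstituted or 1,1-disubstituted alkene; the card takes, of each reaction, the path that bonds the substituted carbon of the alkene to the oxygen end of the dipole. Electronic energies throughout, at ωB97M-V/def2-TZVP//B3LYP-D3(BJ)/def2-SVP in the gas phase; barriers are measured from the separated molecules. The card's barriers have a median of 27.8 kcal/mol; eight of ten lie between 27.0 kcal/mol and 28.4 kcal/mol. Estimating each member by the median of all the others gives a mean absolute error of 0.6 kcal/mol, and 97% of the members come out within two kcal/mol. Without this reaction in the count the card's median, its estimate, is 27.8 kcal/mol. 27.9 kcal/mol is the barrier from this reaction's own calculation. The range of eight in ten of the card's barriers has this one inside it. The estimate stands 0.1 kcal/mol too low, which is smaller than the 0.6 kcal/mol that the card errs by on the mean. At the saddle point, for O8-C7 the card's middle eight tenths run from 2.11 Å to 2.23 Å, the card's estimate is 2.12 Å, the calculated length 2.25 Å; for N6-C1 the card's middle eight tenths run from 1.91 Å to 2.01 Å, the card's estimate is 1.97 Å, the calculated length 1.97 Å.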